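I start with what the forecaster could see. It had the two drawn structures, the list of bonds that change, the method and the question. It had no energy, no geometry, no bond order.

I look at the same drawings. The reactant is `C=[C:3]=[N:6]/[N:1]=[C:5](\C)N`. It is an open chain: C3, N6, N1, C5. C3 carries a terminal methylene group by a double bond. C5 carries a methyl group and an amino group. The product is `C=[C:3]1[N:6]=[N:1][C:5]1(C)N`. The two chain ends are now joined, so a four-membered ring has closed. C5-C3 forms. C5-N1 drops to a single bond. N1-N6 rises to a double bond. N6-C3 drops to a single bond. The methylene group stays outside the ring.

Now the reasoning from the drawings alone. The forecaster reasoned that this is the reverse of a ring opening that releases energy, so the closure should cost energy. It expected the barrier to be high for that reason. The forecaster mistook the amino-bearing C5 for the nucleophilic end of C5-N1, which is in fact N1, and so thought that C5 could push toward C3, and that this should give some polar help. It reasoned that the nitrogen-nitrogen link should weaken the conjugation of the open chain, so the barrier should come down somewhat. The forecaster concluded that a closure costing energy should have a transition state like the product. It therefore expected a late transition state, with C5-C3 already drawn in toward a bonding distance.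

I go to the saddle point. The reacting atoms form a ring of four there, and the vibration along the path has a single imaginary frequency of 606i cm-1. I ask how close the chain ends are. The optimised structure has a C5-C3 distance of 2.05 Å at the transition state, against a C5-C3 distance of 1.54 Å at the product end of the path. On this length, the blind forecast of 2.05 Å for C5-C3 at the transition state came out exactly right, which counts as a hit.

Next, how far along is the bonding? A convention comes in here: bond orders are Wiberg bond orders in the IAO basis and charges are IAO charges, at B3LYP-D3(BJ)/def2-SVP. The new bond shows a C5-C3 bond order of 0.42 at the transition state. Around the ring I find a C5-N1 bond order of 1.19, an N1-N6 bond order of 1.53 and an N6-C3 bond order of 1.41. In terms of progress, C5-C3 stands at 41% of its change in bond order. The blind forecast that the transition state would be late does not hold: this is a central transition state.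

The path itself is the next thing I check: the path has a single stage.

Now the energies, and again a convention comes with them: unless something else is named, an energy here is an electronic energy at ωB97M-V/def2-TZVP on geometries from B3LYP-D3(BJ)/def2-SVP in the gas phase, and a barrier is counted from the minimum at the reactant end of the path. Between the two ends the calculation gives a 12.7 kcal/mol reaction energy in electronic energy between the minima at the two ends of the path at ωB97M-V/def2-TZVP//B3LYP-D3(BJ)/def2-SVP in the gas phase. The climb to the saddle point is a barrier in electronic energy above the minimum at the reactant end of the path at ωB97M-V/def2-TZVP//B3LYP-D3(BJ)/def2-SVP in the gas phase that comes to 42.8 kcal/mol. For that height, the blind forecast of 38.0 kcal/mol for the barrier in electronic energy above the minimum at the reactant end of the path at ωB97M-V/def2-TZVP//B3LYP-D3(BJ)/def2-SVP in the gas phase came out 4.8 kcal/mol too low.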